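Reading the groups off `[CH2:8]=[S+:1][O-:7].CC(C)C(=O)[CH:5]=[CH2:3]>>CC(C)C(=O)[C@@H:5]1[CH2:8][S:1][O:7][CH2:3]1`: C5, the inner alkene carbon, carries the ketone carbonyl, and an isopropyl group stands on the far side of that carbonyl. C3, the outer alkene carbon, is a bare methylene end. The step drawn here, read from left to right, is a 1,3-dipolar cycloaddition of a sulfine (a thiocarbonyl oxide) to an alkene.

The sulfine `[CH2:8]=[S+:1][O-:7]` has a methylene end of its own, C8, double-bonded to S1, and S1 is bonded to O7. As drawn, S1 has the formal plus charge and O7 the formal minus charge. C8 carries only hydrogens, which leaves the sulfine with no substituent at all. Its partner `CC(C)C(=O)[CH:5]=[CH2:3]` is a vinyl ketone with no formal charges. The product `CC(C)C(=O)[C@@H:5]1[CH2:8][S:1][O:7][CH2:3]1` is a single neutral molecule holding a saturated ring of five atoms, with sulfur and oxygen bonded to each other in that ring. Two bonds form: C8-C5 joins the sulfine's carbon to the alkene carbon that bears the carbonyl group, and O7-C3 joins the sulfine's oxygen to the methylene end of the alkene. C8-S1 drops to a single bond, and C5-C3 drops to a single bond. The formal charges on S1 and O7 are gone on the product side. C5 is drawn as a stereocentre in the product, with the carbonyl group as the ring's one substituent.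

The class is one in which two molecules become one; everything here is at B3LYP-D3(BJ)/def2-SVP in the gas phase, the geometries and harmonic frequencies too; a reaction energy here is the product side's energy less the reactant side's, taken between the separate, relaxed molecules of the two sides; 298.15 K, every species an ideal gas at 1 atm. The correction of this step is +17.2 kcal/mol: its reaction energy is -43.5 kcal/mol in electronic energy and -26.3 kcal/mol in free energy. By itself the entropy term is +13.0 kcal/mol: of two molecules' translation and rotation only one molecule's is left in the product; the remaining +4.2 kcal/mol of the correction comes from zero-point energy and thermal enthalpy. Class aside, over 22,021 computed steps in which two molecules become one, none larger than 28 non-hydrogen atoms, the median of the corrections is +18.1 kcal/mol and four in five fall between +16.1 kcal/mol and +19.7 kcal/mol; for a similar step of a class not counted here: add 18.1 kcal/mol to its electronic reaction energy; margin 2.0 kcal/mol. That count is mostly of cycloadditions, though, and a whole class of any kind can lie outside its margin, often at about 15 kcal/mol. The 512 steps counted for this class have their median correction at +18.6 kcal/mol, and four in five of the corrections lie between +17.7 kcal/mol and +19.7 kcal/mol; this step's own correction lies under that range. The reaction energy in free energy of a further step of this class is estimated by its electronic reaction energy plus 18.6 kcal/mol, the margin being 1.1 kcal/mol, that range's farthest reach from its median; neither margin says how accurate a reaction energy is at this level: each measures the spread of the correction. Worked on this step, the rule by the count of molecules gives -25.4 kcal/mol; computed: -26.3 kcal/mol; 0.9 kcal/mol apart, inside the count's margin of 2.0 kcal/mol. The class's rule on this step: -43.5 kcal/mol plus 18.6 kcal/mol gives -24.9 kcal/mol, 1.4 kcal/mol from the computed -26.3 kcal/mol, outside the class's margin of 1.1 kcal/mol; on this step the rule by the count of molecules is the closer of the two. A basis as small as def2-SVP describes oxidised sulfur poorly. With the geometries unchanged, a better level, ωB97M-V/def2-TZVP, gives this step an electronic reaction energy of -34.6 kcal/mol.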